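`O[CH:3]=[O:2].C=[CH:7][NH:8]N`

A ring of four atoms, N8, C3, O2 and C7, is where the bonds change at the saddle point of this step. I start with what can be read off the drawing, as anyone who makes molecules does. The whole reaction is `O[CH:3]=[O:2].C=[CH:7][NH:8]N>>C=[CH:7][O:2][C@@H:3](O)[NH:8]N`. In `[O:2]=[CH:3]O`, C3 carries a hydroxyl group and a double bond to O2. In `C=[CH:7][NH:8]N`, C7 is the inner carbon of a vinyl group and stands on N8, which also carries a second nitrogen. Two bonds form and one breaks. N8-C3 forms. C7-O2 forms. N8-C7 breaks. C3-O2 drops to a single bond. Put plainly, the vinyl group leaves nitrogen for oxygen, while N8 lands on C3. In the product `C=[CH:7][O:2][C@@H:3](O)[NH:8]N`, C3 holds the hydroxyl group, O2 and N8, and C7 stands on O2.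

The saddle point and the minima on both sides were optimised at B3LYP-D3(BJ)/def2-SVP, and every other level named below is a single point on those geometries. What does it cost to pass through that ring of four atoms? And how far does the number differ from one level to another? Unless something else is named, an energy here is an electronic energy at B3LYP-D3(BJ)/def2-SVP in the gas phase, and a barrier is counted from the separated molecules. For this step the calculation gives a barrier of 62.1 kcal/mol in electronic energy above the separated molecules at B3LYP-D3(BJ)/def2-SVP in the gas phase.

Now the other levels, one after another. The first single point gives a barrier of 66.1 kcal/mol in electronic energy above the separated molecules at B3LYP/def2-SVP//B3LYP-D3(BJ)/def2-SVP in the gas phase. The second gives a barrier of 61.2 kcal/mol in electronic energy above the separated molecules at M06-2X/def2-TZVP//B3LYP-D3(BJ)/def2-SVP in the gas phase. The third gives a barrier of 60.5 kcal/mol in electronic energy above the separated molecules at ωB97M-V/def2-TZVP//B3LYP-D3(BJ)/def2-SVP in the gas phase.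

How does each of these stand against the level of the geometry? Taking them in the same order, in electronic energy in the gas phase, the change from B3LYP-D3(BJ)/def2-SVP to B3LYP/def2-SVP//B3LYP-D3(BJ)/def2-SVP raises the barrier, counted from the separated molecules, by 4.0 kcal/mol. For the second single point, in electronic energy in the gas phase, the change from B3LYP-D3(BJ)/def2-SVP to M06-2X/def2-TZVP//B3LYP-D3(BJ)/def2-SVP moves the barrier, counted from the separated molecules, by 0.9 kcal/mol, which counts as about the same. And for the third, in electronic energy in the gas phase, the change from B3LYP-D3(BJ)/def2-SVP to ωB97M-V/def2-TZVP//B3LYP-D3(BJ)/def2-SVP lowers the barrier, counted from the separated molecules, by 1.6 kcal/mol.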